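The forecaster thought of one motion on seeing `CC[C:9](=O)[O:2]/[C:3](C)=[N:7]/c1cc(F)cc(F)c1>>CC[C:9](=O)[N:7](c1cc(F)cc(F)c1)[C:3](C)=[O:2]`: the propanoyl group travelling from O2 to N7. The step drawn here, read from left to right, is a Mumm rearrangement.

What can be read off the drawing? On the left, C3 carries a methyl group, a single bond to O2 and a double bond to N7. O2 is joined to the carbonyl carbon C9 of the propanoyl group, and N7 bears an aryl ring with fluorines on its two meta positions. On the right, N7 is bonded to C3, to C9 and to the ring, and C3 has a double bond to O2. N7-C9 forms and O2-C9 breaks in the same step, while C3-O2 rises to a double bond and C3-N7 drops to a single bond.

What would such a step cost? The forecaster pictured N7, C3, O2 and C9 joined in one cyclic transition state, with C9 roughly tetrahedral. It reasoned that the tight angles at N7 and C9 would be the main cost. The forecaster thought that the aryl ring and its fluorines would make N7 a weaker nucleophile than a nitrogen with an alkyl group. It expected the attack on C9 to be harder for that reason. The forecaster judged C9 a reasonable electrophile. It argued that O2 would depart willingly, since it would end up in a carbonyl of the product. From these opposing effects the forecaster inferred a figure for the barrier.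

How long would the two bonds be at the transition state? The forecaster expected N7-C9 to be partly formed and still long, since the nitrogen lone pair would have donated only in part into the carbonyl. It expected O2-C9 to be stretched from its ester value and still unbroken. The forecaster concluded that both bonds would stand about midway between their two end values, and that the transition state would be central.

Each of these claims needs its own test. How high is the climb, and how should it be counted? Unless something else is named, barriers are counted from the minimum at the reactant end of the path and given in free energy (harmonic, 1 M), in the gas phase, at ωB97M-V/def2-TZVP//B3LYP-D3(BJ)/def2-SVP. The calculation gives a 19.7 kcal/mol barrier at ωB97M-V/def2-TZVP//B3LYP-D3(BJ)/def2-SVP in the gas phase, in free energy (harmonic, 1 M), above the minimum at the reactant end of the path. The blind forecast of 28.0 kcal/mol for the barrier in free energy (harmonic, 1 M) above the minimum at the reactant end of the path at ωB97M-V/def2-TZVP//B3LYP-D3(BJ)/def2-SVP in the gas phase came out 8.3 kcal/mol too high.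

What does the step deliver between its two ends? The computed profile holds a -9.8 kcal/mol reaction energy at ωB97M-V/def2-TZVP//B3LYP-D3(BJ)/def2-SVP in the gas phase, in free energy (harmonic, 1 M), between the minima at the two ends of the path.

Now the geometry, bond by bond. What is the distance across N7-C9? The optimised structures have N7-C9 measuring 1.93 Å at the transition state and N7-C9 measuring 1.43 Å at the product end of the path. The blind forecast of 1.90 Å for N7-C9 at the transition state came out 0.03 Å too short, which counts as a hit.

What of O2-C9, the bond that breaks? Along the path the calculation shows O2-C9 measuring 1.40 Å at the reactant end of the path and O2-C9 measuring 1.80 Å at the transition state. The forecast of 1.70 Å for O2-C9 came out 0.10 Å too short, which counts as a hit.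

A distance alone leaves open how much bonding remains, and that has to be known next. By bond order is meant the Wiberg bond order in the IAO basis, by charge the IAO charge, at B3LYP-D3(BJ)/def2-SVP. The calculation assigns an N7-C9 bond order of 0.39 at the transition state and an O2-C9 bond order of 0.44. The two bonds around C3 belong in the same account, with a C3-O2 bond order of 1.34 and a C3-N7 bond order of 1.47.

Does charge shift on the atoms of the bond that breaks? The path pairs O2 with a charge of -0.33 e at the reactant end of the path with O2 with a charge of -0.43 e at the transition state. For the carbonyl carbon it pairs C9 with a charge of 0.53 e at the reactant end of the path with C9 with a charge of 0.50 e at the transition state.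

How far has the whole change come? N7-C9 stands at 37% of its change in bond order, and O2-C9 stands at 53% of its change in bond order. The two forming and breaking bonds have made 45% of their change in bond order on average. The blind forecast that the transition state would be central holds: the transition state is central.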